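Bonds to make, read from `C/[N+:1]([CH2-:3])=[CH:7]/C#N.CC[C:8]#[CH:9]>>CC[C:8]1=[CH:9][CH2:3][N:1](C)[C@H:7]1C#N`: C7-C8 and C3-C9. As drawn, from left to right, this step is a 1,3-dipolar cycloaddition of an azomethine ylide to an alkyne.

The ylide `[CH2-:3]/[N+:1](C)=[CH:7]\C#N` is a chain of three atoms, C3, N1 and C7, with the nitrogen N1 in the middle. N1 carries a methyl group and a formal positive charge. C3 is a methylene end with a formal negative charge, joined to N1 by a single bond as drawn. C7 is joined to N1 by a double bond and carries a hydrogen and the cyano group. The alkyne `[CH:9]#[C:8]CC` has its triple bond at the end of the chain: C8 bears the ethyl group, and C9 is the end carbon with its hydrogen. On the product side stands one neutral molecule, `CC[C:8]1=[CH:9][CH2:3][N:1](C)[C@H:7]1C#N`, with no formal charges. Its ring has five atoms: N1, C3, C9, C8 and C7. C8-C9 is a triple bond in the alkyne and a double bond in the ring. The double bond between the nitrogen and C7 is gone, and the nitrogen is now a neutral amine with three single bonds. C7 is now a stereocentre, drawn as one enantiomer.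

The geometries come from B3LYP-D3(BJ)/def2-SVP and stay the same at both levels; reaction energies are differences between the separate, relaxed molecules of the two sides; electronic energies in the gas phase are used throughout. From B3LYP-D3(BJ)/def2-SVP to ωB97M-V/def2-TZVP this step's reaction energy goes from -73.2 kcal/mol to -76.7 kcal/mol; the shift is -3.5 kcal/mol. Over 482 counted steps of this class, the shift has a median of -3.8 kcal/mol, eight of ten from -5.5 kcal/mol to -1.4 kcal/mol; this step is among those counted and lies inside that span. Given a further step of the class, take 3.8 kcal/mol off the value at B3LYP-D3(BJ)/def2-SVP, and the result estimates its reaction energy at ωB97M-V/def2-TZVP, usually to within 2.4 kcal/mol, that span's farthest reach from its median; the margin is on the shift between the two levels alone, not on how accurate either level is. Worked on this step, -73.2 kcal/mol less 3.8 kcal/mol makes -77.0 kcal/mol, where ωB97M-V/def2-TZVP gives -76.7 kcal/mol; the difference, 0.3 kcal/mol, is inside the margin.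

How often such an estimate holds was counted on some computed cases of the class; for further cases it may hold less often.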